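`COC(=O)O[C:8](=[CH2:2])[CH2:4][O:9][C:6]#[N:1]>>COC(=O)O[C:8]([CH2:2][N:1]=[C:6]=[O:9])=[CH2:4]`

`FC(F)(F)[C:8](=[CH2:2])[CH2:4][O:9][C:6]#[N:1]>>FC(F)(F)[C:8]([CH2:2][N:1]=[C:6]=[O:9])=[CH2:4]`

As drawn, from left to right, either reaction is a [3,3]-sigmatropic rearrangement of an allylic cyanate or thiocyanate to an isocyanate or isothiocyanate.

Same in both: a three-carbon allyl skeleton, with methylene C2 double-bonded to C8 and C8 single-bonded to methylene C4. C4 carries O9, and O9 carries the cyano group, C6 triple-bonded to N1. In both reactions N1-C2 forms and O9-C4 breaks. C6-O9 rises to a double bond, C4-C8 rises to a double bond, C8-C2 drops to a single bond, and N1-C6 drops to a double bond. The reacting atoms N1, C6, O9, C4, C8 and C2 form a ring of six atoms at the transition state.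

One group differs, and it stands on C8. The methoxycarbonyloxy member has the methoxycarbonyloxy group there, bound through an oxygen atom. The trifluoromethyl member has the trifluoromethyl group there, bound through its carbon, which bears three fluorines. No bond to C8 forms or breaks. The group is on the central carbon, next to C2 and C4, the atoms where the new bond forms and the old one breaks. The products are allylic isocyanates: the chain C2, N1, C6, O9 ends in the isocyanate group, the double bond lies between C8 and C4, and the varied group stays on C8.

The kind of energy and the level stay the same throughout: electronic energy, at B3LYP-D3(BJ)/def2-SVP; a barrier means, for both members, the height above the reactant at its lowest located minimum; at 1.0 kcal/mol or less a gap counts as too close to call; the energies in both media rest on the geometries optimised in the gas phase.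

In the gas phase the barrier is 18.9 kcal/mol for the methoxycarbonyloxy member and 16.2 kcal/mol for the trifluoromethyl member; the trifluoromethyl member's is the lower by 2.7 kcal/mol.

In a conductor-like polarizable continuum model of toluene one finds a barrier of 17.5 kcal/mol for the methoxycarbonyloxy member and of 16.1 kcal/mol for the trifluoromethyl member, a gap of 1.4 kcal/mol with the trifluoromethyl member as the lower.

With the change of medium the methoxycarbonyloxy member's barrier moves by -1.4 kcal/mol and the trifluoromethyl member's by -0.1 kcal/mol; taken as the trifluoromethyl member's barrier less the methoxycarbonyloxy member's, the gap is -2.7 kcal/mol in the gas phase and -1.4 kcal/mol in the conductor-like model of toluene, a move of 1.3 kcal/mol.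

Across 206 counted pairs of 148 reactions in this class, the sizes of the moves have these medians: 0.6 kcal/mol for a barrier, 0.4 kcal/mol for a gap; for eight of ten gaps the move is 1.1 kcal/mol or less; of the 141 pairs whose gap is called in the gas phase, the order is kept in the conductor-like model of toluene by 137, turned round by none and too close to call for 4; this pair is among those counted.

Should a further pair of this class come up, the estimate of the gap in the conductor-like model of toluene is the gap in the gas phase, to within 1.1 kcal/mol in eight cases of ten; a barrier by itself moves by 0.6 kcal/mol in the median, more than a gap (0.4 kcal/mol) but less than twice as far; these numbers leave aside how near the continuum model comes to the truth.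

Worked on this pair: a move of 1.3 kcal/mol, beyond the 1.1 kcal/mol that eight of ten keep; the trifluoromethyl member has the lower barrier in the gas phase and in the conductor-like model of toluene alike: the order holds.

How often such an estimate holds was counted on some computed cases of the class; for further cases it may hold less often.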